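How high is the barrier in this reaction, how long are the changing bonds at its transition state, and how close can a forecast from the structures alone come?

Let us begin with what the forecaster could see, and what it could not. It had the structures and the list of bonds that change, and it had no number from the calculation. The reaction as drawn is `c1(n[c:1]([Cl:6])cc(c1)C(=C)c1ccc(cc1)OC)SC.c1c[c:8]([O-:7])ccc1>>C(c1ccc(cc1)OC)(c1cc(SC)n[c:1](c1)[O:7][c:8]1ccccc1)=C.[Cl-:6]`. In the substrate C1 bears Cl6, and O7 is the negatively charged oxygen of the phenoxide. Between the two sides C1-O7 forms and C1-Cl6 breaks. The drawing shows an attack of an anion at a halogen-bearing aromatic carbon. GFN2-xTB gave charges and Wiberg bond orders.

The forecaster reasoned that the ring was only modestly activated. It thought the ring nitrogen was the one strong acceptor, able to take up the negative charge since C1 stands beside it. It thought the methylthio group might pull slightly and might also donate. It judged the aryl vinyl substituent and its remote methoxy group to offer little direct stabilisation. The forecaster reasoned that phenoxide was a soft, weak oxygen nucleophile with its charge delocalised, so it expected C1-O7 to be largely formed at the transition state and clearly longer than in a finished aryl ether. Chloride should leave easily once charge had built up in the ring, so the forecaster expected C1-Cl6 to be stretched moderately. The forecaster argued that the partners would have to give up part of their weak contacts to ring hydrogens. It argued that the ring would be disturbed as well. The bare phenoxide in the gas phase should offset this somewhat, and from all this it reasoned out a figure for the barrier.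

Now the calculation. Both geometries and energies were taken from the neural network potential OrbMol v2. The measure is gas-phase electronic energy, from the two partners' complex.

The calculation gives the step a barrier of 16.5 kcal/mol. The blind guess of 20.0 kcal/mol for the barrier proved 3.5 kcal/mol too high. The other energy to know is a reaction energy that comes to -28.9 kcal/mol between the two end minima, the products staying together as one complex. Only one starting conformer and arrangement of the partners was followed.

Take the new bond. The product shows C1-O7 measuring 1.37 Å at the end of the path, and the saddle point shows C1-O7 at 1.80 Å at the saddle. The guess of 1.85 Å for C1-O7 turned out 0.05 Å too long. The same picture carries a bond order of 0.47 for C1-O7, beside a bond order of 1.20 for C8-O7.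

Now the bond that breaks. The saddle point carries a bond order of 0.87 for C1-Cl6. The reactant has C1-Cl6 measuring 1.75 Å at the path's start, and the saddle point has C1-Cl6 measuring 1.81 Å in the transition structure. On this length, the forecast of 2.12 Å for C1-Cl6 proved 0.31 Å too long. The potential aims to copy ωB97M-V in def2-TZVPD. To agree with DFT on similar steps, the energy of the saddle point was lowered by three tenths of a kcal/mol.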